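Let us stand at the reactant end, with both partners still exactly as drawn. On the left of the board we have `CC(=O)[C:1]#[N+:9][O-:6]`: an acetyl group on C1, then the triple bond from C1 to N9, and O6 carrying the formal negative charge next to the positive N9. On the right we have `C/[CH:2]=[CH:8]/C=O`: a methyl group on C2, a double bond between C2 and C8, and the aldehyde group on C8. The product is `CC(=O)[C:1]1=[N:9][O:6][C@@H:8](C=O)[C@@H:2]1C`, a ring of five atoms as drawn, with the methyl group and the aldehyde group on neighbouring ring carbons.

We read the changes off the drawings. C1-C2 forms and O6-C8 forms. C1-N9 drops to a double bond, and C2-C8 drops to a single bond. At the transition state the reacting atoms C1, N9, O6, C8 and C2 make a ring of five atoms.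

That leaves us with questions the drawings cannot settle. Where on the path does the transition state lie? How high is it? And do the two new bonds close together, or one after the other?

We need two conventions on the board. For how far a bond has come, bond orders are Wiberg bond orders in the IAO basis and charges are IAO charges. For the energies, the level is B3LYP-D3(BJ)/def2-SVP in the gas phase and the energies are given in electronic energy, unless something else is named; a barrier is counted from the complex of the two partners.

Now we walk along the path. The two distances to watch are the one between C1 and C2 and the one between O6 and C8, each with its bond order beside it. We stop at a point on the way up and look at both ends of the three-atom partner: 26% into the stretch of the path in which the bonds change, the electronic energy at B3LYP-D3(BJ)/def2-SVP in the gas phase stands at 12.9 kcal/mol above the complex of the two partners; C1-C2 is 2.15 Å long (bond order 0.29), O6-C8 is 2.54 Å long (0.14).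

Where is the top from here? In the calculation, the transition state comes at 27% of the stretch of the path in which the bonds change. The height of the saddle point comes out as a barrier of 13.0 kcal/mol in electronic energy above the complex of the two partners at B3LYP-D3(BJ)/def2-SVP in the gas phase. On the same geometries, the second treatment gives a barrier of 15.8 kcal/mol in electronic energy above the complex of the two partners at ωB97M-V/def2-TZVP//B3LYP-D3(BJ)/def2-SVP in the gas phase.

We carry on past the saddle point and keep our eyes on the same two contacts. The thing to check at the next stop is the carbon end against the oxygen end, in length and in bond order alike: 51% into the stretch of the path in which the bonds change, the electronic energy at B3LYP-D3(BJ)/def2-SVP in the gas phase stands at 4.4 kcal/mol above the complex of the two partners; C1-C2 is 1.77 Å long (bond order 0.72), O6-C8 is 2.32 Å long (0.36).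

We still have the question of sequence on the board. How do the two closures stand to one another over the whole stretch? The computed path settles it: along the path O6-C8 lags behind C1-C2.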